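Exam question: for the step `C[C@@:8]1(c2c(F)c(F)c(F)c(F)c2F)[CH:5]=[CH:2][O:3]1>>C/[C:8](c1c(F)c(F)c(F)c(F)c1F)=[CH:5]/[CH:2]=[O:3]`, which bonds change, how far have they come at the transition state, and how high is the barrier?

O3-C8 has to break, and it is the only bond that breaks. No bond forms between atoms that start apart. The other three bonds of the ring rearrange: O3-C2 rises to a double bond, C5-C8 rises to a double bond, and C2-C5 drops to a single bond. As drawn, from left to right, this step is a four-electron ring opening of a 2H-oxete.

The drawn reactant is a four-membered ring. Its oxygen, O3, is bonded to C2 and C8, and C2 and C5 carry one hydrogen each. C8 bears a methyl group and a pentafluorophenyl group, and it keeps both in the product. The open product is a chain of the same four atoms, with O3 double-bonded to C2 at one end and C8 double-bonded to C5 at the other.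

That leaves these questions. How long is O3-C8 at the transition state? How far have the four bonds moved there? Which end of O3-C8 takes up charge as it opens? Does the path pause at an intermediate, and where does the saddle point lie between the two sides?

Length comes up front. The path starts with O3-C8 measuring 1.49 Å at the reactant end of the path and reaches O3-C8 measuring 2.05 Å at the transition state.

For the bonds, the charges are IAO charges and the bond orders are of Wiberg's kind, in the IAO basis, at B3LYP-D3(BJ)/def2-SVP. The saddle point has a bond order of 0.45 for O3-C8 at the transition state, and O3-C8 stands at 54% of its change in bond order. The three ring bonds that rearrange show a bond order of 1.37 for O3-C2, a bond order of 1.18 for C5-C8 and a bond order of 1.54 for C2-C5.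

Now the charge on the two ends of the breaking bond. The oxygen end shows -0.37 e on O3 at the reactant end of the path and then -0.45 e on O3 at the transition state. The carbon end shows 0.25 e on C8 at the reactant end of the path and then 0.25 e on C8 at the transition state.

Does the path pause on the way? Along the path the bonds change in one stage. As for its place between reactant and product, the saddle point is central.

Last comes the height of the climb. Energies are given in electronic energy at PBE0-D3(BJ)/def2-TZVP//B3LYP-D3(BJ)/def2-SVP in the gas phase, unless something else is named, and a barrier is counted from the reactant at its lowest located minimum. On the geometries optimised at B3LYP-D3(BJ)/def2-SVP, the saddle point's and those of the minima on both sides, the barrier in electronic energy above the reactant at its lowest located minimum in the gas phase comes to 23.9 kcal/mol at B3LYP-D3(BJ)/def2-SVP, 23.4 kcal/mol at B3LYP-D3(BJ)/6-31G(d), 31.0 kcal/mol at M06-2X/6-311+G(d,p), 28.4 kcal/mol at ωB97M-V/def2-TZVP and 26.3 kcal/mol at PBE0-D3(BJ)/def2-TZVP.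

Does the continuum of a solvent move that barrier? Going from the gas phase to a conductor-like polarizable continuum model of acetonitrile at B3LYP-D3(BJ)/def2-SVP, in electronic energy, lowers the barrier, counted from the reactant at its lowest located minimum, by 1.6 kcal/mol. And for the second solvent? Going from the gas phase to a conductor-like polarizable continuum model of toluene at B3LYP-D3(BJ)/def2-SVP, in electronic energy, moves the barrier, counted from the reactant at its lowest located minimum, by 0.8 kcal/mol, which counts as about the same.

Where does the step end? The calculation closes it with a -25.8 kcal/mol reaction energy in electronic energy between the separate, relaxed molecules of the two sides at PBE0-D3(BJ)/def2-TZVP//B3LYP-D3(BJ)/def2-SVP in the gas phase.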